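The 3-cyanophenyl member: `N#Cc1cccc([C:6]#[N+:2][O-:1])c1.C1[CH:9]=[CH:7]1>>N#Cc1cccc([C:6]2=[N:2][O:1][C@H:7]3C[C@@H:9]23)c1`

The 4-methoxyphenyl member: `COc1ccc([C:6]#[N+:2][O-:1])cc1.C1[CH:9]=[CH:7]1>>COc1ccc([C:6]2=[N:2][O:1][C@H:7]3C[C@@H:9]23)cc1`

One class holds both reactions shown: taken from left to right as drawn, either one is a 1,3-dipolar cycloaddition of a nitrile oxide to an alkene.

The single change between the two structures is the group on C6: a 3-cyanophenyl group in the 3-cyanophenyl member, a 4-methoxyphenyl group in the 4-methoxyphenyl member. That aryl ring is bonded directly to C6 on both sides of each reaction, and C6 is an atom whose bonds change; the cyano group stands meta and the methoxy group para to the ring carbon that carries C6. On the left-hand side of each reaction stand two molecules: the nitrile oxide, with C6 triply bonded to N2, N2 singly bonded to O1, a positive formal charge on N2 and a negative one on O1; and cyclopropene, whose C7 and C9 are joined by a double bond and share a methylene carbon in a three-membered ring. On the right-hand side stands one molecule, with two new bonds: C6-C9 and O1-C7. They close a five-membered ring of C6, N2, O1, C7 and C9, fused at C7-C9 to the three-membered ring. No bond between two atoms is gone. C6-N2 is a double bond there, C9-C7 drops to a single bond, and N2 and O1 carry no formal charge.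

Only the medium changes; the reaction energies stay electronic and at B3LYP-D3(BJ)/def2-SVP; either member's reaction energy is a difference between the separate, relaxed molecules of the two sides: right-hand side less left-hand side; two reaction energies within 1.0 kcal/mol of each other are too close to call; otherwise the more negative one is named as the lower; structures are not part of the comparison: reactants and products are the gas-phase ones in both media. In the gas phase the reaction energy of the 3-cyanophenyl member is -70.9 kcal/mol and that of the 4-methoxyphenyl member -69.0 kcal/mol; the difference comes to 1.9 kcal/mol, and the lower value belongs to the 3-cyanophenyl member. In a conductor-like polarizable continuum model of toluene, -70.9 kcal/mol is computed as the reaction energy of the 3-cyanophenyl member, -69.2 kcal/mol as that of the 4-methoxyphenyl member; the 3-cyanophenyl member's reaction energy is the lower of the two, by 1.7 kcal/mol. The 4-methoxyphenyl member's reaction energy less the 3-cyanophenyl member's equals the energy of an exchange on paper, in which the 4-methoxyphenyl member's reaction runs forwards and the 3-cyanophenyl member's backwards. The shifts from the gas phase to the conductor-like model of toluene are 0.0 kcal/mol (the 3-cyanophenyl member) and -0.2 kcal/mol (the 4-methoxyphenyl member); with its sign, the difference is +1.9 kcal/mol before and +1.7 kcal/mol after the change, 0.2 kcal/mol apart. The count for this class covers 865 pairs built from 961 reactions: a pair's difference changes by a median of 0.3 kcal/mol, against 0.4 kcal/mol for a reaction energy alone, both as sizes; in eight pairs out of ten the change is 0.7 kcal/mol or less; a lower member can be named in the gas phase in 624 pairs: in the conductor-like model of toluene the same member is lower in 589, the other in none, and the call is too close in 35; this pair is part of that count. For a pair of the class that was not counted, take the difference as it stands in the gas phase and use that value in the conductor-like model of toluene: eight pairs out of ten stay within 0.7 kcal/mol; in 589 of the 624 ranked pairs the lower member stays the same; for a single reaction energy the median shift is 0.4 kcal/mol, above the difference's 0.3 kcal/mol yet under two times that; whether the continuum model is right in itself, these counts do not say. This pair's own difference changes by 0.2 kcal/mol between the two settings, within the rule's 0.7 kcal/mol; and the 3-cyanophenyl member keeps the lower reaction energy from the gas phase to the conductor-like model of toluene.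

How often such an estimate holds was counted on some computed cases of the class; for further cases it may hold less often.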